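Read from the drawing, `OC[C:3]#[C:6][CH2:2][OH:9]>>OC[C:3](=[C:6]=[CH2:2])[OH:9]` begins at an alkyne diol: each carbon of the triple bond carries a hydroxymethyl group, and the reacting oxygen O9 belongs to one of these two groups. What changes in this step is this: a carbon-oxygen bond forms, a carbon-oxygen bond breaks, a carbon-carbon single bond becomes a double bond and a carbon-carbon triple bond becomes a double bond; the class of this step holds steps that start from one molecule, taken from two public data sets and computed anew, that share one pattern of such changes with it. The sorting looks at the changing bonds and at which of them share an atom, at nothing beyond in the molecule; the members hold up to 8 non-hydrogen atoms. The reactant `OC[C:3]#[C:6][CH2:2][OH:9]` is symmetrical as drawn, and the labels pick out one side of it. C3 and C6 are the two alkyne carbons; C3 bears the other hydroxymethyl group, and C6 bears the methylene carbon C2, on which the hydroxyl oxygen O9 sits. The step carries the hydroxyl group from C2 to C3: O9-C2 breaks and O9-C3 forms, with O9 passing from the methylene carbon to the alkyne carbon beyond C6. At the saddle point the reacting atoms O9, C2, C6 and C3 form a ring of four atoms. Between the carbons, C6-C3 drops to a double bond and C2-C6 rises to a double bond. The product `[CH2:2]=[C:6]=[C:3]([OH:9])CO` is an allene with C6 as its central carbon and C2 as a methylene end, and C3 now bears the hydroxyl group of O9 beside the hydroxymethyl group. Counted from the minimum at the reactant end of the path: electronic energies, gas phase, geometries from B3LYP-D3(BJ)/def2-SVP throughout. From M06-2X/def2-TZVP to ωB97M-V/def2-TZVP this step's barrier goes from 71.3 kcal/mol to 65.8 kcal/mol: by -5.5 kcal/mol. That move has a median of -5.3 kcal/mol in its class (34 steps computed alike) and runs from -6.0 kcal/mol to -4.7 kcal/mol in eight of ten: this step lies inside that span. The barrier at M06-2X/def2-TZVP with the class's median added came within 0.7 kcal/mol of the barrier at ωB97M-V/def2-TZVP in eight of ten or more of these steps: allow for as much on a next step of the class. Left as it stands, this step's 71.3 kcal/mol at M06-2X/def2-TZVP lies 5.5 kcal/mol from its barrier at ωB97M-V/def2-TZVP; with the median added the sum reads 66.0 kcal/mol and misses by 0.2 kcal/mol: within the allowance. This step belongs to the 34 steps counted.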